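Start with what is drawn. The diene `[CH2:7]=[CH:4]/[CH:6]=[CH:2]/OC(C)=O` carries an acetoxy group through oxygen on C2, one end of its four-carbon chain, while the other end, C7, is a plain methylene. The alkene `[CH2:5]=[CH:8][N+](=O)[O-]` bears a nitro group on C8, and C5 is its unsubstituted methylene end.

In the product `CC(=O)O[C@@H:2]1[CH:6]=[CH:4][CH2:7][CH2:5][C@H:8]1[N+](=O)[O-]` the two substituted carbons have become neighbours. C2-C8 forms and C7-C5 forms, and a cyclohexene results. Within the diene, C7-C4 drops to a single bond and C6-C2 drops to a single bond, while C4-C6 rises to a double bond. C5-C8 drops to a single bond as well. At the transition state the reacting atoms make a ring of six, and the approach treated is the exo one.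

A chemist planning this cycloaddition asks how high the hill is. Which number is meant by that? How does the answer move when the same structures are evaluated with another method, or placed in a solvent model?

A convention comes before any energy: unless something else is named, an energy here is an electronic energy at ωB97M-V/def2-TZVP on geometries from B3LYP-D3(BJ)/def2-SVP in the gas phase, and a barrier is counted from the separated molecules. On that footing the saddle point stands at a barrier of 13.3 kcal/mol in electronic energy above the separated molecules at ωB97M-V/def2-TZVP//B3LYP-D3(BJ)/def2-SVP in the gas phase.

The same geometries were then re-evaluated with the other methods. Set side by side, with the saddle point and the minima on both sides kept as optimised at B3LYP-D3(BJ)/def2-SVP, the barrier in electronic energy above the separated molecules in the gas phase comes to 4.9 kcal/mol at B3LYP-D3(BJ)/def2-SVP, 9.9 kcal/mol at B3LYP-D3(BJ)/def2-TZVP, 7.6 kcal/mol at PBE0-D3(BJ)/def2-TZVP, 9.8 kcal/mol at ωB97X-D/def2-SVP and 13.3 kcal/mol at ωB97M-V/def2-TZVP.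

Each method can also be read against the one that supplied the geometries. With the functional kept, going from B3LYP-D3(BJ)/def2-SVP to B3LYP-D3(BJ)/def2-TZVP//B3LYP-D3(BJ)/def2-SVP, in electronic energy in the gas phase, raises the barrier, counted from the separated molecules, by 5.0 kcal/mol. With another functional, going from B3LYP-D3(BJ)/def2-SVP to PBE0-D3(BJ)/def2-TZVP//B3LYP-D3(BJ)/def2-SVP, in electronic energy in the gas phase, raises the barrier, counted from the separated molecules, by 2.8 kcal/mol. With the small basis kept, going from B3LYP-D3(BJ)/def2-SVP to ωB97X-D/def2-SVP//B3LYP-D3(BJ)/def2-SVP, in electronic energy in the gas phase, raises the barrier, counted from the separated molecules, by 4.9 kcal/mol.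

That leaves the surroundings. For the first solvent model, going from the gas phase to a conductor-like polarizable continuum model of toluene at B3LYP-D3(BJ)/def2-SVP, in electronic energy, moves the barrier, counted from the separated molecules, by 0.4 kcal/mol, which counts as about the same. For the second, going from the gas phase to a conductor-like polarizable continuum model of acetonitrile at B3LYP-D3(BJ)/def2-SVP, in electronic energy, moves the barrier, counted from the separated molecules, by 0.5 kcal/mol, which counts as about the same.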